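`C=[CH:2][CH:9]=[C:7]=O`

The ring of atoms in which the bonds change has four members at the saddle point, C2, H2, C7 and C9, and the step is drawn as `C=[CH:2][CH:9]=[C:7]=O>>C=[C:2]=[CH:9][CH:7]=O`. A carbon-hydrogen bond forms, a carbon-hydrogen bond breaks, a carbon-carbon single bond becomes a double bond and a carbon-carbon double bond becomes a single bond: this step and the other members of its class, steps that start from one molecule, taken from a public data set and computed anew, share this pattern of bonds. In the steps of one class the same bonds change and the same ones share an atom; the members have at most 8 non-hydrogen atoms. The reactant is a vinyl ketene, an open chain of four carbons with an oxygen at one end. The other end of the chain is a methylene group, double-bonded to C2. C2 carries H2 and a single bond to C9. C9 carries one hydrogen and a double bond to C7, and C7 carries a double bond to the oxygen, the ketene end of the chain. H2 is the atom that changes partners: the C2-H2 bond breaks, and the C7-H2 bond forms between the two carbons on either side of C9. C9-C2 rises to a double bond, and C9-C7 drops to a single bond. The product is an aldehyde with an allene at its other end: C7 now bears the former H2 and the oxygen, and C2, with no hydrogen left, stands between two double bonds, one to the methylene carbon and one to C9. Measured from the minimum at the reactant end of the path, the two barriers share one level, B3LYP-D3(BJ)/def2-SVP in the gas phase, which also gave geometries and harmonic frequencies; in this class one molecule passes through the saddle point. Zero-point energy is what a molecule's vibrations keep at absolute zero; a barrier takes in its change from starting point to saddle point. A correction of -3.9 kcal/mol leads from this step's barrier of 67.0 kcal/mol in electronic energy to 63.1 kcal/mol with zero-point energy. The class is counted over 194 steps: their median correction is -4.1 kcal/mol, and four in five of them fall between -4.6 kcal/mol and -3.4 kcal/mol; the step told here lies inside that range. For a further step of the class: its electronic barrier less 4.1 kcal/mol, margin 0.7 kcal/mol: enough in at least four of five counted steps. On this step the rule predicts 62.9 kcal/mol, the calculation finds 63.1 kcal/mol, 0.2 kcal/mol away, inside the margin.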